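`C[C:2]#[N+:1][S-:4].CC(=O)O[C:5]1=[CH:8]CCC1`

Note to self, for when this step comes up again.

Groups on the reacting atoms, read off the drawing: C2 carries a methyl group and is triply bonded to N1, and N1 in turn is bonded to S4, with the formal plus charge on N1 and the formal minus charge on S4. In the other partner, C5 carries the oxygen of an acetate ester and one ring methylene, while C8 carries one hydrogen and another ring methylene. C5 and C8 share the double bond. That partner is a ring of five carbons. Written out, the step as drawn is `C[C:2]#[N+:1][S-:4].CC(=O)O[C:5]1=[CH:8]CCC1>>CC(=O)O[C@@:5]12CCC[C@@H:8]1[S:4][N:1]=[C:2]2C`.

Reading across the arrow: two bonds form, C2-C5 and S4-C8. C5-C8 drops to a single bond. C2-N1 is drawn triple on the left and double on the right. Going round the new ring from C5 gives C8, S4, N1, C2 and back to C5. The methyl group stays on C2, the ester oxygen stays on C5, and the hydrogen stays on C8. On the right, C5 holds the ester oxygen, C2, C8 and a ring methylene, and C8 holds S4, C5, a ring methylene and its hydrogen. Both carry a stereo mark in the drawing. The product is drawn with no formal charges, and it holds two five-membered rings that share one bond.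

The step drawn here, read from left to right, is a 1,3-dipolar cycloaddition of a nitrile sulfide to an alkene.

Barriers are counted from the complex of the two partners; unless something else is named they are given in electronic energy, in the gas phase, at B3LYP-D3(BJ)/def2-SVP. By bond order is meant the Wiberg bond order in the IAO basis.

Take the two pairs of atoms, C2 with C5 and S4 with C8: at 1% of the stretch of the path in which the bonds change the electronic energy at B3LYP-D3(BJ)/def2-SVP in the gas phase is 9.3 kcal/mol above the complex of the two partners, with C2-C5 at 2.75 Å (bond order 0.04), S4-C8 at 2.89 Å (0.06).

Where does the transition state lie? The transition state lies at 36% of the stretch of the path in which the bonds change. How far have the bond changes come at that place? Judged by how far the bond changes have come, the transition state is early. How high is the barrier? The climb comes out as a barrier of 16.8 kcal/mol in electronic energy above the complex of the two partners at B3LYP-D3(BJ)/def2-SVP in the gas phase, and beside it stands a barrier of 20.7 kcal/mol in electronic energy above the complex of the two partners at ωB97M-V/def2-TZVP//B3LYP-D3(BJ)/def2-SVP in the gas phase. The path has a single stage.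

Back to the same two pairs, C2 with C5 and S4 with C8: at 99% of the stretch of the path in which the bonds change the electronic energy at B3LYP-D3(BJ)/def2-SVP in the gas phase is 21.2 kcal/mol below the complex of the two partners, with C2-C5 at 1.60 Å (bond order 0.92), S4-C8 at 2.10 Å (0.88).

The point at 99% of that stretch is not the path's end: its energy stands 11.6 kcal/mol above the minimum at the product end of the path. The step carries a -32.8 kcal/mol reaction energy in electronic energy between the minima at the two ends of the path at B3LYP-D3(BJ)/def2-SVP in the gas phase. With the geometries unchanged, a better level, ωB97M-V/def2-TZVP, gives this step a reaction energy of -42.0 kcal/mol.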